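Notes to self on `[CH3:9][CH:3]=[CH2:7].[H]/N=[C:6](/N)[NH:2]O>>[H]/N=[C:6](/N)[CH2:7][CH:3]=[CH2:9].O[NH2:2]`. On seeing `[CH2:7]=[CH:3][CH3:9]` next to `[H]/N=[C:6](/N)[NH:2]O`, the forecaster thought of an ene-type step in which the partner offers a single bond where a double bond would be usual. The forecaster pictured C7 attacking C6 while H9 would shift from C9 to the departing N2.

What the drawn structures say, independent of anybody's view: C7-C6 forms, H9-N2 forms, N2-C6 breaks, C9-H9 breaks. In the reactant the double bond sits between C3 and C7, in the product between C3 and C9. The reacting atoms C7, C3, C9, H9, N2 and C6 make a ring of six atoms at the transition state. The products are `[H]/N=C(/N)CC=C` and `NO`.

The forecaster reasoned that C6 is a poor electrophile because its three nitrogen neighbours stabilise it by conjugation. It reasoned that propene is a weak, unactivated nucleophile. To the forecaster, C6 would have to take on a fourth substituent and give up part of that conjugation, and a strong bond from carbon to hydrogen would have to be cleaved as well. The forecaster concluded that the barrier should be high. For the geometry, the forecaster argued that a weak electrophile would demand a close approach, so it expected a well developed C7-C6 contact. The forecaster expected H9 to sit between C9 and N2. The forecaster judged that both forming bonds would be partly developed and that the energy change would be near zero, so it guessed a central transition state.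

The RGD1 data set reports no path followed from this saddle point at a DFT level; it assigned the saddle point to this reaction with a trained classifier. The saddle point and the energies are the set's: electronic energies at B3LYP-D3/TZVP in the gas phase, each side as the set optimised it, each molecule on its own. Ours, at B3LYP-D3(BJ)/def2-SVP on the set's geometries, are the bond orders (Wiberg, IAO basis) and the IAO charges.

Geometry of the carbon-carbon contact to begin with: the optimised saddle point has C7-C6 at 2.37 Å at the transition state. The forecast of 1.95 Å for C7-C6 came out 0.42 Å too short. The hydrogen is next, and the same structure shows H9-N2 at 1.08 Å. For that distance, the forecast of 1.35 Å for H9-N2 came out 0.27 Å too long. The two breaking bonds complete the ring, with N2-C6 at 1.50 Å and C9-H9 at 1.86 Å.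

Bond orders for the same four bonds, worth memorising as pairs. On the forming side, the bond order of H9-N2 at the transition state, 0.71, is larger than that of C7-C6, 0.24. On the breaking side, the bond order of N2-C6 at the transition state, 0.86, is larger than that of C9-H9, 0.14. The allyl part of the ring has C9-C3 with a bond order of 1.52 at the transition state and C3-C7 with a bond order of 1.41. In shares of change, the hydrogen's two bonds: H9-N2 has made 76% of its change in bond order, and C9-H9 has made 85% of its change in bond order. The two bonds at C6: C7-C6 has made 25% of its change in bond order, and N2-C6 has made 20% of its change in bond order. Comparing the groups, H9-N2 is further along than C7-C6 at the transition state, and at the transition state, N2-C6 is less advanced than C9-H9. Averaging gives the position: on average the four forming and breaking bonds stand at 52% of their change in bond order at the transition state. The blind forecast that the transition state would be central holds: the transition state is central.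

Energies to finish. The two sides differ by a 3.6 kcal/mol reaction energy. The way back has a 57.1 kcal/mol reverse barrier above the separate products. In the forward direction the calculation gives a barrier above the separate reactants that comes to 60.7 kcal/mol. Against that number, the blind forecast of 66.0 kcal/mol for the barrier came out 5.3 kcal/mol too high.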